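Which groups sit on the reacting atoms of `C/[N:5]=[N+:6](\C)[N-:2]C(=O)C(F)(F)F.C/[CH:3]=[CH:8]/C>>C[N:5]1[N:6](C)[N:2](C(=O)C(F)(F)F)[C@H:8](C)[C@H:3]1C`? N5 carries a methyl group and a double bond to N6. N6 carries a methyl group and the formal positive charge. N2, bonded to N6, carries the formal negative charge and a trifluoroacetyl group. C3 and C8 are joined by a double bond, and each carries a methyl group.

The step drawn here, read from left to right, is a 1,3-dipolar cycloaddition of an azimine to an alkene.

Which bonds must change? N5-C3 and N2-C8 form, and a five-membered ring of N5, N6, N2, C8 and C3 closes. C3-C8 drops to a single bond, and N5-N6 drops to a single bond.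

How high should the barrier be? The forecaster mistook the azimine for a dipole with lone pairs on every atom, though N6 as drawn has none, and reasoned that such a dipole would be intrinsically reactive. It reasoned that delocalisation into the trifluoroacetyl group would deactivate N2. The forecaster argued that the methyl groups of the alkene would help slightly. The forecaster judged the barrier on these points.

How far down should the product lie? The forecaster reasoned that two strong nitrogen-carbon bonds would replace two weaker pi bonds. It expected the loss of charge separation to favour the step as well. It argued that lost conjugation at N2 and lone-pair repulsions among three adjacent ring nitrogens would oppose this. The forecaster concluded that the step would run downhill.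

What does the calculation give for the barrier? For the numbers, unless something else is named, an energy here is an electronic energy at ωB97M-V/def2-TZVP on geometries from B3LYP-D3(BJ)/def2-SVP in the gas phase, and a barrier is counted from the separated molecules. The saddle point lies at a barrier in electronic energy above the separated molecules at ωB97M-V/def2-TZVP//B3LYP-D3(BJ)/def2-SVP in the gas phase that comes to 11.3 kcal/mol. The blind forecast of 18.0 kcal/mol for the barrier in electronic energy above the separated molecules at ωB97M-V/def2-TZVP//B3LYP-D3(BJ)/def2-SVP in the gas phase came out 6.7 kcal/mol too high.

What does the same saddle point cost in other kinds of energy? Zero-point energy is the vibrational energy that a molecule retains in its lowest vibrational state. With it comes a barrier in electronic energy with zero-point energy above the separated molecules at ωB97M-V/def2-TZVP//B3LYP-D3(BJ)/def2-SVP in the gas phase that comes to 12.9 kcal/mol. Enthalpy gives a barrier in enthalpy above the separated molecules at ωB97M-V/def2-TZVP//B3LYP-D3(BJ)/def2-SVP in the gas phase that comes to 12.1 kcal/mol. Free energy brings a barrier in free energy (harmonic, 1 atm) above the separated molecules at ωB97M-V/def2-TZVP//B3LYP-D3(BJ)/def2-SVP in the gas phase that comes to 26.8 kcal/mol. With the low modes treated after Grimme there is a barrier in free energy (low modes after Grimme, 1 atm) above the separated molecules at ωB97M-V/def2-TZVP//B3LYP-D3(BJ)/def2-SVP in the gas phase that comes to 26.8 kcal/mol. A change of standard state brings a barrier in free energy (harmonic, 1 M) above the separated molecules at ωB97M-V/def2-TZVP//B3LYP-D3(BJ)/def2-SVP in the gas phase that comes to 24.9 kcal/mol. The low modes after Grimme at that standard state give a barrier in free energy (low modes after Grimme, 1 M) above the separated molecules at ωB97M-V/def2-TZVP//B3LYP-D3(BJ)/def2-SVP in the gas phase that comes to 24.9 kcal/mol.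

What do other levels give on the same geometries? Side by side, on the geometries optimised at B3LYP-D3(BJ)/def2-SVP, the saddle point's and those of the minima on both sides, the barrier in electronic energy above the separated molecules in the gas phase comes to 3.9 kcal/mol at B3LYP-D3(BJ)/def2-SVP, 15.4 kcal/mol at B3LYP/6-31G(d), 6.5 kcal/mol at M06-2X/6-31G(d), 13.2 kcal/mol at ωB97X-D/def2-TZVP and 11.3 kcal/mol at ωB97M-V/def2-TZVP. Level by level, set against B3LYP-D3(BJ)/def2-SVP, B3LYP/6-31G(d)//B3LYP-D3(BJ)/def2-SVP raises the barrier, counted from the separated molecules, by 11.5 kcal/mol, both in electronic energy in the gas phase. Next, set against B3LYP-D3(BJ)/def2-SVP, M06-2X/6-31G(d)//B3LYP-D3(BJ)/def2-SVP raises the barrier, counted from the separated molecules, by 2.6 kcal/mol, both in electronic energy in the gas phase. Then, set against B3LYP-D3(BJ)/def2-SVP, ωB97X-D/def2-TZVP//B3LYP-D3(BJ)/def2-SVP raises the barrier, counted from the separated molecules, by 9.3 kcal/mol, both in electronic energy in the gas phase.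

What do continuum solvent models do to the barrier? For the polar medium, going from the gas phase to a conductor-like polarizable continuum model of acetonitrile at B3LYP-D3(BJ)/def2-SVP, in electronic energy, raises the barrier, counted from the separated molecules, by 4.8 kcal/mol. With the second model, going from the gas phase to the SMD (solvation model based on density) continuum model of acetonitrile at B3LYP-D3(BJ)/def2-SVP, in electronic energy, raises the barrier, counted from the separated molecules, by 4.2 kcal/mol. For the other medium, going from the gas phase to a conductor-like polarizable continuum model of toluene at B3LYP-D3(BJ)/def2-SVP, in electronic energy, raises the barrier, counted from the separated molecules, by 2.7 kcal/mol. Again with the second model, going from the gas phase to the SMD (solvation model based on density) continuum model of toluene at B3LYP-D3(BJ)/def2-SVP, in electronic energy, raises the barrier, counted from the separated molecules, by 1.5 kcal/mol.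

Where does the step lead? The path reaches a reaction energy of -41.0 kcal/mol in electronic energy between the minima at the two ends of the path at ωB97M-V/def2-TZVP//B3LYP-D3(BJ)/def2-SVP in the gas phase. The geometry's own level has a reaction energy of -36.0 kcal/mol in electronic energy between the minima at the two ends of the path at B3LYP-D3(BJ)/def2-SVP in the gas phase. The step shows a reaction energy of -46.0 kcal/mol in electronic energy between the separate, relaxed molecules of the two sides at ωB97M-V/def2-TZVP//B3LYP-D3(BJ)/def2-SVP in the gas phase. The blind forecast of -30.0 kcal/mol for the reaction energy in electronic energy between the separate, relaxed molecules of the two sides at ωB97M-V/def2-TZVP//B3LYP-D3(BJ)/def2-SVP in the gas phase came out 16.0 kcal/mol too high.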